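Bonds to make and break in `C[CH2:9][OH:4].C/[N:8]=[CH:5]/CC1OCCO1>>C[CH:9]=[O:4].C[NH:8][CH2:5]CC1OCCO1`: H9-C5 and H4-N8 form, H9-C9 and O4-H4 break. The step drawn here, read from left to right, is an uncatalysed transfer of two hydrogens from an alcohol to an imine. The alcohol is ethanol, `C[CH2:9][OH:4]`: C9 carries a methyl group, H9, a second hydrogen and O4, and O4 carries H4. The imine `C/[N:8]=[CH:5]/CC1OCCO1` has a methyl group on N8. C5, the double-bond partner of N8, carries one hydrogen and a methylene group, and that methylene leads to the acetal carbon of a dioxolane ring. Ring count, for my own reference: five members, three carbons and two oxygens. H9 passes from C9 to C5, so one hydrogen goes carbon to carbon, and H4 passes from O4 to N8. C9-O4 rises to a double bond, giving acetaldehyde, `C[CH:9]=[O:4]`. C5-N8 drops to a single bond, giving the amine `C[NH:8][CH2:5]CC1OCCO1`: N8 now bears the former H4, its methyl group and C5, and C5 is a methylene carbon holding the former H9 and one other hydrogen. A solvent model enters by single points alone, on the geometries optimised in the gas phase; a barrier is counted from the separated molecules; all barriers rest on electronic energies from B3LYP-D3(BJ)/def2-SVP. For this step the calculation gives a barrier of 19.2 kcal/mol in the gas phase and of 20.2 kcal/mol in a conductor-like polarizable continuum model of toluene: the change of medium shifts the barrier by +1.0 kcal/mol. Across the 167 steps counted in this class, eight of ten shifts lie from +0.4 kcal/mol to +1.1 kcal/mol, around a median of +0.8 kcal/mol; this step belongs to those counted and lies within that span. When a further step of the class is taken up, to get the barrier in the conductor-like model of toluene, add 0.8 kcal/mol to the one in the gas phase, plus or minus 0.4 kcal/mol, the span's greatest distance from the median; the margin is as wide as the shift scatters in the class and says nothing of a model's accuracy. This step's barrier by the rule is 19.2 kcal/mol plus 0.8 kcal/mol, which is 20.0 kcal/mol; computed in the conductor-like model of toluene, the barrier is 20.2 kcal/mol, so that 0.2 kcal/mol lies between the two, inside the margin; the barrier in the gas phase, left as it is, lies 1.0 kcal/mol from the value computed in the conductor-like model of toluene. On the same geometries the more reliable ωB97M-V/def2-TZVP gives this step a gas-phase barrier of 30.3 kcal/mol.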